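`[Cl:2][C:3][Cl:1].COc1ccccc1C(C)(C)[C:9]#[CH:5]`

Two bonds have to be made in this step, C3-C5 and C3-C9, and none has to be broken as drawn. Take the reaction as you find it on the page: `[Cl:2][C:3][Cl:1].COc1ccccc1C(C)(C)[C:9]#[CH:5]>>COc1ccccc1C(C)(C)[C:9]1=[CH:5][C@:3]1([Cl:2])[Cl:1]`. As drawn, from left to right, this step is an addition of a singlet carbene to an alkyne (a cyclopropene forms).

Start with me on the left side. You see two molecules. In the smaller one, C3 carries the two chlorine atoms Cl1 and Cl2 and nothing else, and you can count just two bonds at that carbon. In the larger one, C5 and C9 share a triple bond at the end of the chain. C5 is the terminal carbon and bears the hydrogen. C9 is joined to a quaternary carbon with two methyl groups, and that carbon is joined to a benzene ring with a methoxy group on the neighbouring ring position.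

Now move your eye to the right side. The product holds a three-membered ring. You will find C3, C5 and C9 in it, and C5-C9 is drawn there as a double bond. C3 still bears both chlorine atoms. The two methyl groups, the benzene ring and the methoxy group stand on both sides as drawn.

Two conventions now, and then we walk the path from the reactant end. What follows is electronic energy at B3LYP-D3(BJ)/def2-SVP in the gas phase wherever nothing else is named, with each barrier counted from the complex of the two partners. Charges are IAO charges and bond orders are Wiberg bond orders in the IAO basis.

Keep your attention on C3, and on its two distances, to C5 and to C9. At 24% of the stretch of the path in which the bonds change the electronic energy at B3LYP-D3(BJ)/def2-SVP in the gas phase is 2.0 kcal/mol above the complex of the two partners, with C3-C5 at 2.71 Å (bond order 0.15), C3-C9 at 2.41 Å (0.14).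

Where does the transition state lie? The transition state comes at 36% of the stretch of the path in which the bonds change. How would you grade that position? Judged by how far the bond changes have come, the transition state is early. And how high is the climb to it? The calculation gives a barrier of 2.4 kcal/mol in electronic energy above the complex of the two partners at B3LYP-D3(BJ)/def2-SVP in the gas phase. Beside it stands a barrier of 5.8 kcal/mol in electronic energy above the complex of the two partners at ωB97M-V/def2-TZVP//B3LYP-D3(BJ)/def2-SVP in the gas phase.

Now let us go on towards the product side, and I ask you to note one plain statement on the path as a whole. Along the path the bonds change in one stage.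

Look once more at C3-C5 and C3-C9, the two bonds we began with. At 98% of the stretch of the path in which the bonds change the electronic energy at B3LYP-D3(BJ)/def2-SVP in the gas phase is 51.9 kcal/mol below the complex of the two partners, with C3-C5 at 1.67 Å (bond order 0.92), C3-C9 at 1.46 Å (1.01). At 98% of that stretch the path is not yet at its end: the energy there lies 19.0 kcal/mol above the minimum at the product end of the path. The step as a whole carries a -70.9 kcal/mol reaction energy in electronic energy between the minima at the two ends of the path at B3LYP-D3(BJ)/def2-SVP in the gas phase.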